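`[H]/[N:5]=[C:6](\O)[CH:4](O)[NH2:1]`

Which bonds have to be made and broken, and what becomes of C6-N1, C4-N5, C4-N1 and C6-N5? You read that off the reaction as drawn: `[H]/[N:5]=[C:6](\O)[CH:4](O)[NH2:1]>>O[C:6]1([NH2:1])[NH:5][CH:4]1O`. What changes in this step is this: two carbon-nitrogen bonds form, a carbon-nitrogen bond breaks and a carbon-nitrogen double bond becomes a single bond; the class of this step holds steps that start from one molecule, taken from a public data set and computed anew, that share one pattern of such changes with it. For the class it counts which bonds change and which of them share an atom, nothing else in the molecule; no member has more than 10 non-hydrogen atoms. What is the reactant? It is an open chain. N5 carries one hydrogen and is double-bonded to C6; C6 carries a hydroxyl group and is joined to C4; C4 carries a hydroxyl group, one hydrogen and the amino group, whose nitrogen is N1. What becomes of N1? The C4-N1 bond breaks and the C6-N1 bond forms, giving the amino nitrogen C6 as its carbon partner. And N5? C6-N5 drops to a single bond, and the C4-N5 bond forms. At the saddle point, the reacting atoms N1, C4, N5 and C6 form a ring of four atoms. What is new in the product, then? You find a ring of three atoms, made up of C4, N5 and C6, in which C6 bears a hydroxyl group and the amino group, C4 a hydroxyl group and a hydrogen, and N5 a hydrogen. In this class one molecule passes through the saddle point; its barriers here are measured from the minimum at the reactant end of the path, at B3LYP-D3(BJ)/def2-SVP, gas phase, on that level's own geometries and harmonic frequencies. The zero-point energy is the vibrational energy left at absolute zero; the saddle point's share less the starting point's is added to the electronic barrier. This step's barrier goes from 90.9 kcal/mol in electronic energy to 86.7 kcal/mol with zero-point energy: by -4.2 kcal/mol. -1.9 kcal/mol is the median correction over 97 of the class's steps, and -3.4 kcal/mol to -1.0 kcal/mol holds four in five of them; the step told here lies under that range. An estimate for a further step of the class: its electronic barrier with 1.9 kcal/mol taken off, give or take 1.5 kcal/mol; at least four counted steps in five bear that out. What the median correction gives here, 89.0 kcal/mol, misses the computed 86.7 kcal/mol by 2.3 kcal/mol: outside the margin.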